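What barrier does each level of theory give for the step `c1coc([C:11]2=[CH:9][CH2:1][CH2:10][CH:6]=[CH:7]2)c1.Cl[C:5]#[CH:12]>>c1coc(-[c:11]2[cH:7][cH:6][cH:10][cH:1][cH:9]2)c1.Cl[CH:5]=[CH2:12]`?

Two bonds form, H1-C12 and H10-C5, and two bonds break, H1-C1 and C10-H10. The step drawn here, read from left to right, is a transfer of two hydrogens from a cyclohexadiene to an alkyne, drawn as one step. The hydrogens H1 and H10 sit on C1 and C10, neighbours in the six-membered ring that carries the five-membered oxygen ring on C11. They end on the two alkyne carbons: the former H1 on C12, which already bears a hydrogen, and the former H10 on C5, which bears the chlorine. As drawn, the carbon-carbon triple bond of the partner becomes a double bond, and the six-membered ring ends as a benzene ring.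

The saddle point and the minima on both sides were optimised at B3LYP-D3(BJ)/def2-SVP, and every other level is a single point on those geometries. How high is the barrier at the geometry's own level, and what do the other levels give? Energies are given in electronic energy at B3LYP-D3(BJ)/def2-SVP in the gas phase and a barrier is counted from the separated molecules, unless something else is named. The calculation arrives at a 21.7 kcal/mol barrier above the separated molecules, in electronic energy at B3LYP-D3(BJ)/def2-SVP in the gas phase. The next single point, in the same basis set, yields a 26.9 kcal/mol barrier above the separated molecules, in electronic energy at B3LYP/def2-SVP//B3LYP-D3(BJ)/def2-SVP in the gas phase. A change of basis set brings a 25.2 kcal/mol barrier above the separated molecules, in electronic energy at B3LYP-D3(BJ)/def2-TZVP//B3LYP-D3(BJ)/def2-SVP in the gas phase. Two other functionals remain. One of them comes to a 32.6 kcal/mol barrier above the separated molecules, in electronic energy at M06-2X/def2-TZVP//B3LYP-D3(BJ)/def2-SVP in the gas phase, and the final single point comes to a 30.8 kcal/mol barrier above the separated molecules, in electronic energy at ωB97X-D/def2-TZVP//B3LYP-D3(BJ)/def2-SVP in the gas phase.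

What reaction energy goes with each level? The geometry's own level has a reaction energy of -60.9 kcal/mol between the separate, relaxed molecules of the two sides, in electronic energy at B3LYP-D3(BJ)/def2-SVP in the gas phase. The next single point has a reaction energy of -60.9 kcal/mol between the separate, relaxed molecules of the two sides, in electronic energy at B3LYP/def2-SVP//B3LYP-D3(BJ)/def2-SVP in the gas phase. The change of basis set brings a reaction energy of -60.0 kcal/mol between the separate, relaxed molecules of the two sides, in electronic energy at B3LYP-D3(BJ)/def2-TZVP//B3LYP-D3(BJ)/def2-SVP in the gas phase. The two other functionals give a reaction energy of -55.8 kcal/mol between the separate, relaxed molecules of the two sides, in electronic energy at M06-2X/def2-TZVP//B3LYP-D3(BJ)/def2-SVP in the gas phase and a reaction energy of -57.7 kcal/mol between the separate, relaxed molecules of the two sides, in electronic energy at ωB97X-D/def2-TZVP//B3LYP-D3(BJ)/def2-SVP in the gas phase.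

How far does each barrier stand from that of the geometry's own level? Set against B3LYP-D3(BJ)/def2-SVP, B3LYP/def2-SVP//B3LYP-D3(BJ)/def2-SVP raises the barrier, counted from the separated molecules, by 5.2 kcal/mol; both barriers are in electronic energy in the gas phase. Turning to the basis set, set against B3LYP-D3(BJ)/def2-SVP, B3LYP-D3(BJ)/def2-TZVP//B3LYP-D3(BJ)/def2-SVP raises the barrier, counted from the separated molecules, by 3.5 kcal/mol; both barriers are in electronic energy in the gas phase. For the next functional, set against B3LYP-D3(BJ)/def2-SVP, M06-2X/def2-TZVP//B3LYP-D3(BJ)/def2-SVP raises the barrier, counted from the separated molecules, by 10.9 kcal/mol; both barriers are in electronic energy in the gas phase. Finally, set against B3LYP-D3(BJ)/def2-SVP, ωB97X-D/def2-TZVP//B3LYP-D3(BJ)/def2-SVP raises the barrier, counted from the separated molecules, by 9.1 kcal/mol; both barriers are in electronic energy in the gas phase.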